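`N#C[C:3]1=[CH:1][CH:9]=[CH:5]C1.N#C[C:4]#[C:7]C#N`

How far is the reaction energy of this step corrected, and which way?

Six atoms make the ring in which the bonds change, C3, C1, C9, C5, C7 and C4, and the reaction as drawn holds them all: `N#C[C:3]1=[CH:1][CH:9]=[CH:5]C1.N#C[C:4]#[C:7]C#N>>N#C[C@@:3]12C[C@@H:5]([CH:9]=[CH:1]1)[C:7](C#N)=[C:4]2C#N`

As drawn, from left to right, this step is a Diels-Alder reaction with an alkyne as the dienophile.

The diene is cyclopentadiene carrying one cyano group, a five-membered carbon ring with its double bonds at C3-C1 and C9-C5. The methylene carbon of that ring, drawn without a label, links C5 and C3. The dienophile is dicyanoacetylene, with a triple bond between C4 and C7. On the product side there is one molecule, a bicyclic skeleton of seven carbons carrying three cyano groups. Two bonds are new there: C3-C4 forms and C5-C7 forms. C3-C1 and C9-C5 each drop to a single bond. C1-C9, drawn single in the diene, rises to a double bond. C4-C7 is a triple bond no longer and stands as a double bond in the product. Of the diene's two reacting ends, C3 bears the cyano group and C5 a hydrogen. The dienophile's two reacting ends, C4 and C7, each bear a cyano group.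

For both reaction energies the reactant side's energy is taken off the product side's: a difference between the separate, relaxed molecules of the two sides; geometries, harmonic frequencies and energies are all computed at B3LYP-D3(BJ)/def2-SVP in the gas phase; throughout this class two molecules become one. A correction of +3.6 kcal/mol leads from this step's reaction energy of -30.2 kcal/mol in electronic energy to -26.6 kcal/mol with zero-point energy. Zero-point energy is what vibrations hold even at absolute zero; two molecules end as one, so free motion has turned into further vibrations, and the product side holds more zero-point energy. Whatever the class, over 22,029 computed steps in which two molecules become one, the largest with 28 non-hydrogen atoms, the correction has a median of +4.5 kcal/mol, and four in five lie between +3.4 kcal/mol and +5.6 kcal/mol; for a step whose class is not counted, that gives: electronic reaction energy plus 4.5 kcal/mol, margin 1.1 kcal/mol. That count is mostly of cycloadditions, though, and a whole class of any kind can lie outside its margin. Within the class, over 121 counted steps, the correction has its median at +4.5 kcal/mol; +3.7 kcal/mol to +5.2 kcal/mol holds four of five; this step lies under that range. For a further step of the class: add 4.5 kcal/mol to its electronic reaction energy to obtain the one with zero-point energy; margin 0.8 kcal/mol, as far as that range reaches from the median; the margins told here describe the correction's spread, not the reaction energy's accuracy. This step by the coarser rule: -25.7 kcal/mol, against -26.6 kcal/mol from the calculation, a gap of 0.9 kcal/mol, inside that rule's margin of 1.1 kcal/mol. Worked with the class's median, -30.2 kcal/mol plus 4.5 kcal/mol comes to -25.7 kcal/mol, 0.9 kcal/mol from the computed -26.6 kcal/mol, outside the class's margin of 0.8 kcal/mol; here the two rules come equally near.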